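I start with what is drawn. My ring is `O=[S@@:7]1[CH2:6][C:4](Br)=[CH:8][CH2:2][O:1]1`, and I walk round it atom by atom. S7 carries an exocyclic oxygen and is bonded to O1 and C6. C6 is a methylene group. Next to it stands C4, which bears the bromine. C4 is doubly bonded to C8. C8 carries one hydrogen and is bonded to C2, another methylene group. C2 is bonded to O1, and O1 to S7. I count six ring atoms. Each methylene carbon sits on a heteroatom: C6 on sulfur, C2 on oxygen. The bromine stands one atom away from C6.

Now I write down the change: `O=[S@@:7]1[CH2:6][C:4](Br)=[CH:8][CH2:2][O:1]1>>O=[S:7]=[O:1].Br[C:4](=[CH2:6])[CH:8]=[CH2:2]`. Two bonds break, C6-S7 and C2-O1. The ring opens in two places, and sulfur leaves with both its oxygens as sulfur dioxide. What stays behind is the diene `[CH2:2]=[CH:8][C:4](=[CH2:6])Br`. I check that carbon chain bond by bond. C6-C4 rises to a double bond. C8-C2 rises to a double bond. C4-C8 drops to a single bond. On the other fragment, O1-S7 rises to a double bond.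

Where is the fork? Both paths break the same bonds and give the same products. I tell them apart by name. One is the exo path, starting from `O=[S@@]1CC(Br)=CCO1`. The other is the endo path, starting from `O=[S@]1CC(Br)=CCO1`. The two drawings are mirror images, and either enantiomer can take either path. On each path the reacting atoms form a ring of six atoms at the transition state.

Which shape should have the lower barrier? The forecaster reasoned that the endo shape would bring the sulfinyl oxygen close to the inner carbons of the forming diene. The forecaster thought that overlap between the sulfur-oxygen system and those carbons would stabilise that transition state. It reasoned that the exo shape would give up this contact. The forecaster expected that the endo path would have the lower barrier.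

Energies are given in electronic energy at ωB97M-V/def2-TZVP//B3LYP-D3(BJ)/def2-SVP in the gas phase, unless something else is named, and a barrier is counted from the reactant at its lowest located minimum. The blind forecast that the endo path would have the lower barrier does not hold: the barrier in electronic energy above the reactant at its lowest located minimum at ωB97M-V/def2-TZVP//B3LYP-D3(BJ)/def2-SVP in the gas phase on the exo path, 26.5 kcal/mol, and that on the endo path, 25.6 kcal/mol, are about the same.

I pin down the gap next. The barrier in electronic energy above the reactant at its lowest located minimum at ωB97M-V/def2-TZVP//B3LYP-D3(BJ)/def2-SVP in the gas phase of the endo path and that of the exo path lie 0.9 kcal/mol apart, which counts as about the same. The endo path and the exo path lie too close to name a winner.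

I move on to the two breaking bonds, and I need a measure for them. Bond orders are Wiberg bond orders in the IAO basis, at B3LYP-D3(BJ)/def2-SVP. Where does each transition state stand on its path? The transition state is central in both paths. Now I set the breaking bonds of the two paths side by side. The two paths are about the same in the mean share of their change in bond order that the two breaking bonds have made, the share of its change in bond order that C6-S7 has made, the share of its change in bond order that C2-O1 has made and the synchronicity, all at the transition state.

Both paths arrive at the same two molecules, sulfur dioxide and the diene. I check the whole step. The reaction energy in electronic energy between the separate, relaxed molecules of the two sides at ωB97M-V/def2-TZVP//B3LYP-D3(BJ)/def2-SVP in the gas phase on the exo path, 9.0 kcal/mol, and that on the endo path, 9.0 kcal/mol, are about the same.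

One comparison remains, and I put the two barriers side by side once more. The barrier in electronic energy above the reactant at its lowest located minimum at B3LYP-D3(BJ)/def2-SVP in the gas phase on the exo path, 21.6 kcal/mol, and that on the endo path, 21.8 kcal/mol, are about the same.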